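`C[C:8]#[N+:4][CH-:7]/[C:3](C)=[N:2]/c1cccc(F)c1`

Start with the bond that has to be made, C8-N2, and find its two ends in the reaction as drawn: `C[C:8]#[N+:4][CH-:7]/[C:3](C)=[N:2]/c1cccc(F)c1>>C[c:8]1[n:4][cH:7][c:3](C)[n:2]1-c1cccc(F)c1`. The step drawn here, read from left to right, is a ring closure of a C-imidoyl nitrile ylide to an imidazole.

What do you have on the left? An open chain with two formal charges, plus on N4 and minus on C7. C8 bears a methyl group and is triply bonded to N4. C7 carries one hydrogen and links N4 to C3. C3 bears the second methyl group and is double-bonded to N2, and N2 carries a phenyl ring with a fluorine meta to that nitrogen. What do you have on the right? A neutral imidazole. Its ring has five members. Which bond is new? C8-N2 forms, and it joins the two ends of the chain. Which bond is gone? None breaks. Now take one Kekulé drawing of the product: C3-N2 drops to a single bond, C7-C3 rises to a double bond, and C8-N4 is a double bond where the left side has a triple one. N2 now has three neighbours: C8, C3 and the fluorophenyl ring. N4 bears no substituent.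

Only the level of the energy changes: the geometries are those of B3LYP-D3(BJ)/def2-SVP; all energies are electronic energies in the gas phase; a reaction energy is the difference between the reactant and the product, each at its lowest located minimum. This step's reaction energy reads -56.0 kcal/mol at B3LYP-D3(BJ)/def2-SVP and -53.2 kcal/mol at B3LYP-D3(BJ)/def2-TZVP: the reaction energy shifts by +2.8 kcal/mol. In this class, with 43 steps counted, the median shift is +3.0 kcal/mol, with eight of ten between +2.6 kcal/mol and +3.6 kcal/mol; this step is among those counted and lies inside that span. Given a further step of the class, the reaction energy at B3LYP-D3(BJ)/def2-TZVP is estimated as the one at B3LYP-D3(BJ)/def2-SVP plus 3.0 kcal/mol; the margin is 0.6 kcal/mol, as far as that span reaches from the median; it is the shift's spread that the margin measures: how near either level comes to the true value is another matter. On this step: -56.0 kcal/mol plus 3.0 kcal/mol gives -53.0 kcal/mol; the value computed at B3LYP-D3(BJ)/def2-TZVP is -53.2 kcal/mol; 0.2 kcal/mol apart, inside the margin. On the same geometries the more reliable ωB97M-V/def2-TZVP gives this step a reaction energy of -63.2 kcal/mol.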